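What can be read off the drawn structures alone? The amino member is `C/[C:8](N)=[C:6](/N)[N:2]=[C:5](N)N` and the hydrogen member is `C/[CH:8]=[C:6](/N)[N:2]=[C:5](N)N`. In both, C8 bears a methyl group and is doubly bonded to C6. C6 bears an amino group and is singly bonded to N2. N2 is doubly bonded to C5, which bears two amino groups. The one change sits on C8 itself: an amino group in one member, a hydrogen in the other. C8 is an atom that takes on a new bond, for C5-C8 forms and closes a ring, as `C/[C:8](N)=[C:6](/N)[N:2]=[C:5](N)N>>C[C:8]1(N)[C:5](N)(N)[N:2]=[C:6]1N` shows for the amino member. In the product C6-C8 drops to a single bond, C6-N2 rises to a double bond, and C5-N2 drops to a single bond. At the transition state the reacting atoms form a ring of four atoms.

What would one make of the change without any number? The forecaster reasoned that the lone pair of the amino group on C8 feeds the chain of double bonds and stabilises the open reactant. It reasoned that this stabilisation would be given up as C8 becomes a saturated ring atom. The forecaster thought that any help of such a group to the transition state would be shared with the ring opening, whereas the stabilisation of the open form would be charged to the closure alone. It also expected three amino groups on neighbouring ring atoms to get in each other's way at the forming bond. The forecaster expected the hydrogen member to close with the lower barrier, by a clear margin.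

Before any energy, what does an energy mean here? The convention: the level is B3LYP-D3/TZVP in the gas phase and the energies are given in electronic energy, unless something else is named; a barrier is counted from the reactant as the data set optimised it on its own. The energies are the RGD1 data set's own, at B3LYP-D3/TZVP; the set assigned each saddle point to its reaction with a trained classifier and reports no path followed from any of them at a DFT level; bond orders and charges are ours, at B3LYP-D3(BJ)/def2-SVP on the data set's geometries.

On which member has which barrier: the blind forecast that the hydrogen member would have the lower barrier does not hold: the barrier in electronic energy at B3LYP-D3/TZVP in the gas phase (above the reactant as the data set optimised it on its own) for the hydrogen member, 42.1 kcal/mol, is higher than that for the amino member, 37.7 kcal/mol. As for the size of the gap, the blind forecast of 3.0 kcal/mol for the gap by which the hydrogen member would lie below the other, both barriers taken in electronic energy at B3LYP-D3/TZVP in the gas phase (above the reactant as the data set optimised it on its own), came out 7.4 kcal/mol too large. Put from one member to the other, the barrier in electronic energy at B3LYP-D3/TZVP in the gas phase (above the reactant as the data set optimised it on its own) of the amino member lies 4.4 kcal/mol below that of the hydrogen member.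

What has to be known next is the saddle point of each member. The group stands on C8. The bond to ask about is C5-C8, and its length comes straight from the optimised geometries: C5-C8 at the transition state of the hydrogen member, 2.21 Å, and that bond at the transition state of the amino member, 2.22 Å, are about the same.

How far has each member come at that point? A word on the measure is needed: bond orders are Wiberg bond orders in the IAO basis, at B3LYP-D3(BJ)/def2-SVP on the data set's geometries. For one member, the transition state of the amino member is early. For the other, the transition state of the hydrogen member is central.

What remains to be asked is the energy of the ring against the open chain: the reaction energy in electronic energy at B3LYP-D3/TZVP in the gas phase (between the molecules of the two sides, each as the data set optimised it on its own) for the hydrogen member, 15.6 kcal/mol, is higher than that for the amino member, 12.9 kcal/mol.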